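`COC(=O)C[N+:8](=[CH2:6])[O-:9].c1cc([C:3]#[CH:2])ccn1`

One group is swapped and nothing else: the ring carried by the alkyne carbon C3 is 4-pyridyl in one reaction and pentafluorophenyl in the other. The 4-pyridyl reaction is drawn as `COC(=O)C[N+:8](=[CH2:6])[O-:9].c1cc([C:3]#[CH:2])ccn1>>COC(=O)C[N:8]1[CH2:6][C:3](c2ccncc2)=[CH:2][O:9]1`, and the pentafluorophenyl reaction as `COC(=O)C[N+:8](=[CH2:6])[O-:9].Fc1c(F)c(F)c([C:3]#[CH:2])c(F)c1F>>COC(=O)C[N:8]1[CH2:6][C:3](c2c(F)c(F)c(F)c(F)c2F)=[CH:2][O:9]1`. Both start from the same partner, `[CH2:6]=[N+:8]([O-:9])CC(=O)OC`. In each reaction C6 bonds to C3 and O9 bonds to C2, and a five-membered ring closes through N8.

Where does the change sit? It stands directly on an atom that gains a bond: C3 is one end of the new C6-C3 bond. C2, the neighbour of C3, is one end of the new O9-C2 bond, and so lies one atom further from the group.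

Three things have to be known before anything can be said about the swap. Does it touch the barrier at all, and by how much? Does it reach only the bond at C3, or also the bond one atom further on? Does it alter where the step ends?

A barrier needs a stated convention before it means anything. Here the level is ωB97M-V/def2-TZVP//B3LYP-D3(BJ)/def2-SVP in the gas phase, energies are told in electronic energy and a barrier is measured from the separated molecules, save where something else is named. For the barrier itself, going from the pentafluorophenyl member to the 4-pyridyl member raises the barrier in electronic energy above the separated molecules at ωB97M-V/def2-TZVP//B3LYP-D3(BJ)/def2-SVP in the gas phase by 1.6 kcal/mol, from 8.2 kcal/mol to 9.8 kcal/mol.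

That is one number for each reaction, and it leaves the saddle points unseen, so each has to be examined bond by bond. Talk of how far a bond has come needs its own definition: bond orders are Wiberg bond orders in the IAO basis, at B3LYP-D3(BJ)/def2-SVP.

The group stands on C3. The bond to look at next is C6-C3, and then O9-C2. How long is each in the two saddle points? The calculation places lengths of 2.32 Å for C6-C3 and 2.03 Å for O9-C2 at the transition state of the pentafluorophenyl member, and lengths of 2.29 Å for C6-C3 and 2.02 Å for O9-C2 at the transition state of the 4-pyridyl member. Two lengths per member do not yet tell how much of each bond change has happened, and a sceptic wants the two members set side by side. The two members are about the same in the O9-C2 distance, the share of its change in bond order that C6-C3 has made and the share of its change in bond order that O9-C2 has made, all at the transition state.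

Within each member, does one new bond run ahead of the other? O9-C2 and C6-C3 are about equally far along at the transition state of the pentafluorophenyl member, and at the transition state of the 4-pyridyl member, O9-C2 and C6-C3 are about equally far along. Where on the path does the saddle point lie? The transition state is early in both members.

Then the end of the step. In the drawn products C6-N8 drops to a single bond, C2-C3 drops from a triple to a double bond and the new ring is complete. What energy does each member reach there? The reaction energy in electronic energy between the separate, relaxed molecules of the two sides at ωB97M-V/def2-TZVP//B3LYP-D3(BJ)/def2-SVP in the gas phase for the 4-pyridyl member, -54.7 kcal/mol, is higher than that for the pentafluorophenyl member, -56.4 kcal/mol.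

One check remains: how far does the barrier hang on the level of theory? The barrier in electronic energy above the separated molecules at B3LYP-D3(BJ)/def2-SVP in the gas phase for the pentafluorophenyl member, 1.8 kcal/mol, is lower than that for the 4-pyridyl member, 3.9 kcal/mol.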